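`FC(F)[CH2:4][OH:3].Fc1cccc([C:6](C(F)(F)F)=[O:8])c1`

Look at the two molecules and start with what sits on the reacting atoms. C4 carries the hydroxyl oxygen O3, the hydrogen H4 and a difluoromethyl group. C6 is a carbonyl carbon, double-bonded to O8, and it carries a trifluoromethyl group and a benzene ring with one fluorine on it. Here is the reaction as drawn: `FC(F)[CH2:4][OH:3].Fc1cccc([C:6](C(F)(F)F)=[O:8])c1>>FC(F)[CH:4]=[O:3].Fc1cccc([C@@H:6](C(F)(F)F)[OH:8])c1`.

As drawn, from left to right, this step is an uncatalysed transfer of two hydrogens from an alcohol to a carbonyl group.

What has to change? H4 moves from C4 to C6, and H3 moves from O3 to O8. So H4-C6 forms and H3-O8 forms, while H4-C4 breaks and O3-H3 breaks. C4-O3 rises to a double bond and C6-O8 drops to a single bond.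

How high should the barrier be? The forecaster reasoned that the two hydrogens would move in one coupled motion and that stretching two strong bonds at once would make the step slow. It reasoned that the trifluoromethyl group would make C6 eager to accept hydride. It argued that the difluoromethyl group would make H4 less willing to leave and would cancel part of that gain. The forecaster judged the barrier to lie somewhat below that of a plain alcohol and ketone.

And the energy of the whole step? The forecaster reasoned that the trifluoromethyl group would destabilise the carbonyl at C6 and that reducing it would pay. It expected this effect to outweigh the fluorinated aldehyde formed on the other side. The forecaster concluded that the step would run downhill.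

Now to the calculation. Here the level is ωB97M-V/def2-TZVP//B3LYP-D3(BJ)/def2-SVP in the gas phase, energies are told in electronic energy and a barrier is measured from the separated molecules, save where something else is named. The saddle point stands at a barrier that comes to 32.5 kcal/mol in electronic energy above the separated molecules at ωB97M-V/def2-TZVP//B3LYP-D3(BJ)/def2-SVP in the gas phase. The blind forecast of 38.0 kcal/mol for the barrier in electronic energy above the separated molecules at ωB97M-V/def2-TZVP//B3LYP-D3(BJ)/def2-SVP in the gas phase was 5.5 kcal/mol too high.

So what do you get from the other kinds of energy? Zero-point energy brings a barrier that comes to 28.8 kcal/mol in electronic energy with zero-point energy above the separated molecules at ωB97M-V/def2-TZVP//B3LYP-D3(BJ)/def2-SVP in the gas phase. Enthalpy comes next, with a barrier that comes to 28.3 kcal/mol in enthalpy above the separated molecules at ωB97M-V/def2-TZVP//B3LYP-D3(BJ)/def2-SVP in the gas phase. Turn to free energy and you find a barrier that comes to 41.5 kcal/mol in free energy (harmonic, 1 atm) above the separated molecules at ωB97M-V/def2-TZVP//B3LYP-D3(BJ)/def2-SVP in the gas phase. Change the standard state and you arrive at a barrier that comes to 39.6 kcal/mol in free energy (harmonic, 1 M) above the separated molecules at ωB97M-V/def2-TZVP//B3LYP-D3(BJ)/def2-SVP in the gas phase.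

In the treatment of low modes after Grimme, each vibration's entropy lies between that of a harmonic oscillator and that of a free rotor, the closer to the rotor the softer the vibration, while zero-point energy and enthalpy stay harmonic. That treatment gives a barrier that comes to 42.8 kcal/mol in free energy (low modes after Grimme, 1 atm) above the separated molecules at ωB97M-V/def2-TZVP//B3LYP-D3(BJ)/def2-SVP in the gas phase. With the standard state changed as well, you have a barrier that comes to 40.9 kcal/mol in free energy (low modes after Grimme, 1 M) above the separated molecules at ωB97M-V/def2-TZVP//B3LYP-D3(BJ)/def2-SVP in the gas phase.

Where does the step lead? The path ends with a reaction energy that comes to 7.9 kcal/mol in electronic energy between the minima at the two ends of the path at ωB97M-V/def2-TZVP//B3LYP-D3(BJ)/def2-SVP in the gas phase. The path also has a reaction energy that comes to 9.8 kcal/mol in electronic energy between the minima at the two ends of the path at B3LYP-D3(BJ)/def2-SVP in the gas phase. The step has a reaction energy that comes to 4.5 kcal/mol in electronic energy between the separate, relaxed molecules of the two sides at ωB97M-V/def2-TZVP//B3LYP-D3(BJ)/def2-SVP in the gas phase. The blind forecast of -6.0 kcal/mol for the reaction energy in electronic energy between the separate, relaxed molecules of the two sides at ωB97M-V/def2-TZVP//B3LYP-D3(BJ)/def2-SVP in the gas phase was 10.5 kcal/mol too low.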